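Notes to self on a ring contraction, two members. Reading the drawn structures: the hydroxy member is `C[N:7]1[C:8](O)=[N:6]C[CH2:9]1>>C/[N:7]=[C:8](\O)[N:6]1C[CH2:9]1`, the methyl member is `C[C:8]1=[N:6]C[CH2:9][N:7]1C>>C/[C:8]([N:6]1C[CH2:9]1)=[N:7]\C`. In the reactant there is a five-membered ring that holds N7, C8, N6 and the methylene carbon C9. N7 bears a methyl group. C8 stands between the two nitrogens and bears the group that varies, hydroxy or methyl. C9-N6 forms and C9-N7 breaks, which gives a three-membered ring on N6 in the product. The drawn double bond of C8 goes to N6 in the reactant and to N7 in the product. The varied group is on C8, an atom next to both nitrogens that gain or lose the bond to C9, and a member of the four-atom ring of reacting atoms at the saddle point.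

What would one expect from the structures alone? The forecaster reasoned that the lone pairs of the hydroxy group push electron density toward N6 and should make it the stronger nucleophile toward C9. It reasoned that the same donation would steady the charge that builds as C9 changes partners, and that a methyl group could offer only weak donation. The forecaster thought that the hydroxy group would also stabilise the reactant, but expected the help to count for more at the compact transition state. The hydroxy member was expected to have the lower barrier.

Convention for the energies: unless something else is named, an energy here is an electronic energy at B3LYP-D3/TZVP in the gas phase, and a barrier is counted from the reactant as the data set optimised it on its own. The energies are the RGD1 data set's own, at B3LYP-D3/TZVP; the set assigned each saddle point to its reaction with a trained classifier and reports no path followed from any of them at a DFT level; bond orders and charges are ours, at B3LYP-D3(BJ)/def2-SVP on the data set's geometries. On the two barriers: the barrier in electronic energy at B3LYP-D3/TZVP in the gas phase (above the reactant as the data set optimised it on its own) of the hydroxy member and that of the methyl member lie 0.1 kcal/mol apart, which counts as about the same. On the barriers of the two members: the blind forecast that the hydroxy member would have the lower barrier does not hold: the barrier in electronic energy at B3LYP-D3/TZVP in the gas phase (above the reactant as the data set optimised it on its own) for the methyl member, 72.8 kcal/mol, and that for the hydroxy member, 72.9 kcal/mol, are about the same.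

Now the saddle points, one picture each. A note on terms: by bond order is meant the Wiberg bond order in the IAO basis, at B3LYP-D3(BJ)/def2-SVP on the data set's geometries. The breaking bond comes up for the hydroxy member: at the transition state of the hydroxy member, C9-N7 is further along than C9-N6, and C9-N6 at the transition state of the hydroxy member, 2.12 Å, is shorter than C9-N7, 2.40 Å. The methyl member next: at the transition state of the methyl member, C9-N7 is further along than C9-N6, and C9-N7 at the transition state of the methyl member, 2.42 Å, is longer than C9-N6, 2.13 Å. Side by side, the two members are about the same in the C9-N6 distance, the C9-N7 distance, the share of its change in bond order that C9-N6 has made and the share of its change in bond order that C9-N7 has made, all at the transition state. On position, the transition state is late in both members. What remains is the energy of the product side: the reaction energy in electronic energy at B3LYP-D3/TZVP in the gas phase (between the molecules of the two sides, each as the data set optimised it on its own) for the hydroxy member, 28.4 kcal/mol, is lower than that for the methyl member, 30.1 kcal/mol.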